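`[N-:8]=[N+:1]=[O:9].C/[CH:5]=[CH:2]\CC#N>>C[C@@H:5]1[N:8]=[N:1][O:9][C@@H:2]1CC#N`

`[N-:8]=[N+:1]=[O:9].C/[CH:5]=[CH:2]\C1CCCC1>>C[C@@H:5]1[N:8]=[N:1][O:9][C@@H:2]1C1CCCC1`

The two reactions drawn here belong to one class: read from left to right, each is a 1,3-dipolar cycloaddition of nitrous oxide to an alkene.

The single change between the two structures is the group on C2: the cyanomethyl member bears a cyanomethyl group there, a methylene carbon carrying a cyano group, and the cyclopentyl member bears a cyclopentyl group, a saturated five-membered carbon ring joined through one of its ring carbons. This group stands directly on a reacting atom: C2 gains a bond in the reaction. The other partner in both members is nitrous oxide, a chain of three atoms with N1 in the centre, bonded to N8 at one end and O9 at the other; the drawing places a formal negative charge on N8 and a formal positive charge on N1. The alkene carbons are C2 and C5, and C5 bears a methyl group on the same side of the double bond as the varied group. Two bonds form in both members, O9-C2 and N8-C5. C2-C5 drops to a single bond, and O9-N1 drops to a single bond; no bond breaks as drawn. Each product is a neutral five-membered ring of O9, N1, N8, C5 and C2 holding a nitrogen-nitrogen double bond, with the methyl group on C5 and the varied group on C2.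

Two barriers that lie 1.0 kcal/mol or less apart count as too close to call; both kinds of energy rest on the geometries computed at B3LYP-D3(BJ)/def2-SVP, and the harmonic frequencies are computed there too; the two barriers have the same kind of zero: the separated molecules; the level B3LYP-D3(BJ)/def2-SVP and the gas phase apply to every barrier here; a free energy here means 298.15 K and an ideal gas at 1 atm for every molecule; from two separated molecules a barrier in free energy also counts the free motion that is lost when the two move as one at the saddle point, which the electronic energy leaves out. In electronic energy the calculation gives 23.3 kcal/mol for the cyanomethyl member and 22.0 kcal/mol for the cyclopentyl member; between the two lies a gap of 1.3 kcal/mol, the cyclopentyl member being the lower. In free energy, the cyanomethyl member has a barrier of 35.7 kcal/mol and the cyclopentyl member one of 34.8 kcal/mol; the gap, 0.9 kcal/mol, is too close to call. With the change of the kind of energy the cyanomethyl member's barrier moves by +12.4 kcal/mol and the cyclopentyl member's by +12.8 kcal/mol; the gap, the cyclopentyl member's barrier less the cyanomethyl member's, goes from -1.3 kcal/mol to -0.9 kcal/mol: a move of 0.4 kcal/mol. For the 214 pairs counted in this class, which 201 reactions make up, the sizes of the moves have these medians: 12.1 kcal/mol for a barrier, 0.3 kcal/mol for a gap; for eight of ten gaps the move is 0.7 kcal/mol or less; counted over the 120 pairs whose gap is called in electronic energy: the same order in free energy in 103, the other order in none, too close to call in 17; the count takes in this pair too. Where a further pair of the class comes in, what the gap is in electronic energy serves as the estimate in free energy, and eight of ten stay within 0.7 kcal/mol of that; a single barrier is another matter: its median move, 12.1 kcal/mol, is at least twice the gap's, 0.3 kcal/mol; the 0.7 kcal/mol comes from the spread of the gaps' moves and says nothing of the error of the harmonic treatment. With 0.4 kcal/mol, the move of this pair's gap lies within the allowance of 0.7 kcal/mol; the order of the two is called in electronic energy and too close to call in free energy.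

How often such an estimate holds was counted on some computed cases of the class; for further cases it may hold less often.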